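Two things can be read off the structures as drawn: what sits on the reacting atoms, and what differs between the two members. The dipole `C=[N+]1CCC(=O)[N-]1` is a five-membered ring bearing an exocyclic methylene group. In the labelled form, `O=C1CC[N+:7](=[CH2:9])[N-:6]1`, N7 carries the formal positive charge and the double bond to C9, and N6 carries the formal negative charge beside the ring carbonyl. Its partner in the formyl member is `C/[CH:2]=[CH:5]/C=O`, a trans alkene with a methyl group on C2 and a formyl group on C5. In the methyl member the partner is `C/C=C/C`, with a methyl group on each alkene carbon. The reaction of the formyl member is drawn as `O=C1CC[N+:7](=[CH2:9])[N-:6]1.C/[CH:2]=[CH:5]/C=O>>C[C@H:2]1[N:6]2C(=O)CC[N:7]2[CH2:9][C@@H:5]1C=O`. In both members the same two bonds form, C9-C5 and N6-C2. The varied group sits directly on an atom that gains a bond, and C2, the other alkene carbon, is its neighbour.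

From these structures the forecaster reasoned that N6 would be the nucleophilic end of the dipole and C9 its electrophilic end. The forecaster argued that the formyl group would pull electron density out of the double bond and leave C2 strongly electrophilic. The forecaster expected two methyl groups to make a poor match for this dipole. The forecaster concluded that the formyl member would have the clearly lower barrier, and it guessed a size for the gap.

The setting, unless another is named: electronic energy, ωB97M-V/def2-TZVP//B3LYP-D3(BJ)/def2-SVP, the gas phase, with a barrier measured from the separated molecules. Where a member can go endo or exo, its exo transition state is the one taken; the endo paths are not compared here. The blind forecast that the formyl member would have the lower barrier holds: the barrier in electronic energy above the separated molecules at ωB97M-V/def2-TZVP//B3LYP-D3(BJ)/def2-SVP in the gas phase for the formyl member, 7.9 kcal/mol, is lower than that for the methyl member, 12.1 kcal/mol. As for the size of the gap, the blind forecast of 5.0 kcal/mol for the gap by which the formyl member would lie below the other, both barriers taken in electronic energy above the separated molecules at ωB97M-V/def2-TZVP//B3LYP-D3(BJ)/def2-SVP in the gas phase, came out 0.8 kcal/mol too large, which counts as a hit. Passing from the methyl group to the formyl group on C5, the barrier in electronic energy above the separated molecules at ωB97M-V/def2-TZVP//B3LYP-D3(BJ)/def2-SVP in the gas phase of the formyl member lies 4.2 kcal/mol below that of the methyl member. For the same pair, the barrier in electronic energy above the separated molecules at B3LYP-D3(BJ)/def2-SVP in the gas phase for the formyl member, 3.4 kcal/mol, is lower than that for the methyl member, 6.9 kcal/mol.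

Next come the transition states themselves. Bond orders are Wiberg bond orders in the IAO basis and charges are IAO charges, at B3LYP-D3(BJ)/def2-SVP. The changed group stands on C5. The bond to ask about now is C9-C5, the one that reaches that atom. C9-C5 at the transition state of the formyl member, 2.17 Å, is longer than that bond at the transition state of the methyl member, 2.12 Å. The other forming bond is N6-C2, at the neighbouring alkene carbon. N6-C2 at the transition state of the methyl member, 2.35 Å, is longer than that bond at the transition state of the formyl member, 2.16 Å. How evenly the two bonds form in the formyl member is a separate question. At the transition state of the formyl member, C9-C5 and N6-C2 are about equally far along. Along the path, the transition state is early in both members.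

The charges on the reacting carbons come next, beginning at the atom that bears the changed group. The charge on C5 at the transition state of the methyl member, -0.16 e, is more positive than that at the transition state of the formyl member, -0.23 e. At the neighbouring carbon, the charge on C2 at the transition state of the formyl member, -0.04 e, is more positive than that at the transition state of the methyl member, -0.07 e. On the dipole side, the charge on C9 at the transition state of the methyl member, -0.16 e, and that at the transition state of the formyl member, -0.14 e, are about the same.

The step ends in `C[C@@H]1[C@@H](C=O)CN2CCC(=O)N12` for the formyl member and in `C[C@@H]1[C@@H](C)CN2CCC(=O)N12` for the methyl member. For these two products, the reaction energy in electronic energy between the separate, relaxed molecules of the two sides at ωB97M-V/def2-TZVP//B3LYP-D3(BJ)/def2-SVP in the gas phase for the formyl member, -40.9 kcal/mol, is higher than that for the methyl member, -46.3 kcal/mol.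

Which distance at the transition state goes with the barrier in this pair?

In this pair the lower barrier in electronic energy above the separated molecules at ωB97M-V/def2-TZVP//B3LYP-D3(BJ)/def2-SVP in the gas phase goes with the shorter N6-C2 distance at the transition state.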